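`F/[CH:8]=[CH:7]/[CH2:3][Si:5](F)(F)F>>F[C@H:8]([CH:7]=[CH2:3])[Si:5](F)(F)F`

`F[Si:5](F)(F)[CH2:3]/[CH:7]=[CH:8]/c1cccnc1>>F[Si:5](F)(F)[C@@H:8](c1cccnc1)[CH:7]=[CH2:3]`

The two reactions shown share their class: either one, taken from left to right as drawn, is a 1,3-silyl shift of an allylsilane.

Both reactions are built on the same three-carbon chain, C3, C7 and C8, and the same trifluorosilyl group, whose silicon atom is Si5. On the left-hand side of the fluoro member and of the 3-pyridyl member stands an allylsilane: Si5 is bonded to the methylene carbon C3, C3 to C7, and C7 to C8 by a double bond. On the right-hand side stands its isomer, with Si5 on C8 and a terminal methylene end at C3. The Si5-C8 bond forms and the Si5-C3 bond breaks. The C7-C8 bond drops to a single bond, and the C3-C7 bond rises to a double bond. On the right-hand side C8 is a stereocentre, bearing hydrogen, Si5, C7 and the varied group. That group is the one change between the members: a fluorine atom in the fluoro member, a 3-pyridyl ring in the 3-pyridyl member, whose ring nitrogen stands three bonds from C8. On both sides the group sits directly on C8, one of the atoms whose bonds change, next to C7 and two bonds from C3.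

Reaction energies are ranked with their signs, the more negative being the lower, and not ranked at 1.0 kcal/mol or less apart; the structures of reactants and products were optimised once, in the gas phase, and both media use them; for both members the reaction energy is taken between the reactant and the product, each at its lowest located minimum, right-hand side less left-hand side; the level B3LYP-D3(BJ)/def2-SVP and electronic energy are common to the four reaction energies.

In the gas phase, 9.3 kcal/mol is computed as the reaction energy of the fluoro member, 6.0 kcal/mol as that of the 3-pyridyl member; the difference comes to 3.3 kcal/mol, and the lower value belongs to the 3-pyridyl member.

For the reaction energy in a conductor-like polarizable continuum model of acetonitrile the calculation returns 9.8 kcal/mol for the fluoro member and 6.9 kcal/mol for the 3-pyridyl member; the difference comes to 2.9 kcal/mol, and the lower value belongs to the 3-pyridyl member.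

Run the 3-pyridyl member's reaction forwards and the fluoro member's backwards, on paper: the energy of that exchange is the 3-pyridyl member's reaction energy less the fluoro member's.

As the medium changes, the fluoro member's reaction energy shifts by +0.5 kcal/mol, the 3-pyridyl member's by +0.9 kcal/mol; the difference was -3.3 kcal/mol and becomes -2.9 kcal/mol: a change of 0.4 kcal/mol.

For 241 pairs from 183 reactions of the class, by size, reaction energies shift by 0.1 kcal/mol in the median and differences change by 0.2 kcal/mol; eight in ten differences change by no more than 0.5 kcal/mol; a lower member can be named in the gas phase in 133 pairs: in the conductor-like model of acetonitrile the same member is lower in 122, the other in none, and the call is too close in 11; this pair was itself counted.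

For one more pair from the class, estimate the difference in the conductor-like model of acetonitrile by the one in the gas phase; eight times out of ten the two lie within 0.5 kcal/mol; of the 133 ranked pairs the ranking survives in 122; for a single reaction energy the median shift, 0.1 kcal/mol, is not above the 0.2 kcal/mol by which a difference changes; the accuracy of the continuum model is not what these counts test.

For this pair the rule is off by 0.4 kcal/mol, a miss within the 0.5 kcal/mol that covers eight pairs in ten; and the 3-pyridyl member keeps the lower reaction energy from the gas phase to the conductor-like model of acetonitrile.

How often such an estimate holds was counted on some computed cases of the class; for further cases it may hold less often.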